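`C/[CH:2]=[C-:9]/[NH+:4]=[C:5](\C)O`

Let us draw the ring on the board. Five atoms take part: H2, C2, C9, N4 and C5, and the hydrogen is the member that changes partners. Here is the starting structure with its labels, `C/[CH:2]=[C-:9]/[NH+:4]=[C:5](\C)O`. C2 carries a methyl group and H2, and it is drawn with a double bond to C9. C9 bears the formal negative charge and is joined to N4, which bears the formal positive charge. N4 is drawn with a double bond to C5, and C5 holds a methyl group and a hydroxyl group. The product is `C[C:2]#[C:9][NH:4][CH:5](C)O`, with both formal charges gone.

We read off the drawings what has to happen. C2-H2 breaks. C5-H2 forms. C9-C2 rises to a triple bond, as the drawings have it, and C5-N4 drops to a single bond. So one hydrogen crosses the ring from one carbon to the other, and the two bonds of the chain adjust around it.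

What do we want to know? Where on the way does the transition state lie? How do the two bonds to H2 stand there, relative to each other? Do the changes come in one sweep or in several? And how high is the top?

Two conventions for the board, then we walk. For the bonds, the charges are IAO charges and the bond orders are of Wiberg's kind, in the IAO basis. For the energies, what follows is electronic energy at B3LYP-D3(BJ)/def2-SVP in the gas phase wherever nothing else is named, with each barrier counted from the minimum at the reactant end of the path.

We begin in the middle of the crossing and look at H2 between its two carbons: the calculation gives that at 52% of the stretch of the path in which the bonds change the electronic energy at B3LYP-D3(BJ)/def2-SVP in the gas phase is 30.1 kcal/mol above the minimum at the reactant end of the path, with C5-H2 at 1.56 Å (bond order 0.37), C2-H2 at 1.36 Å (0.53).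

Where is the saddle point itself? In the calculation, the transition state lies at 55% of the stretch of the path in which the bonds change, and judged by how far the bond changes have come, the transition state is central. For the hydrogen's two bonds at that place, C2-H2 and C5-H2 are about equally far along at the transition state. Each bond also has its own midpoint on the way: the calculation finds that C2-H2 reaches half of its change at 56% of the stretch of the path in which the bonds change and that C5-H2 reaches half of its change at 57% of that stretch. As to the number of sweeps, along the path the bonds change in one stage.

Now the height. At the top the calculation gives a 30.3 kcal/mol barrier in electronic energy above the minimum at the reactant end of the path at B3LYP-D3(BJ)/def2-SVP in the gas phase. On the same geometries the second method gives a 31.2 kcal/mol barrier in electronic energy above the minimum at the reactant end of the path at ωB97M-V/def2-TZVP//B3LYP-D3(BJ)/def2-SVP in the gas phase.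

What remains is the product end of the stretch. There we look at H2 again, at its distance to C5 and to the carbon it came from, and the calculation shows that at 96% of the stretch of the path in which the bonds change the electronic energy at B3LYP-D3(BJ)/def2-SVP in the gas phase is 10.6 kcal/mol above the minimum at the reactant end of the path, with C5-H2 at 1.12 Å (bond order 0.86), C2-H2 at 1.96 Å (0.06).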